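The isopropoxy member: `CC(C)O[C@H:8]1[CH:3]=[C:6](C(F)(F)F)[O:1]1>>CC(C)O/[CH:8]=[CH:3]/[C:6](C(F)(F)F)=[O:1]`. The cyclopropyl member: `FC(F)(F)[C:6]1=[CH:3][C@@H:8](C2CC2)[O:1]1>>FC(F)(F)[C:6](/[CH:3]=[CH:8]/C1CC1)=[O:1]`. The two reactions shown share their class: either one, taken from left to right as drawn, is a four-electron ring opening of a 2H-oxete.

One thing differs between the two structures: the group on C8, which is isopropoxy in the isopropoxy member and cyclopropyl in the cyclopropyl member. Isopropoxy is attached through its oxygen, cyclopropyl through a ring carbon.

Left-hand side, both members: a four-membered ring of one oxygen and three carbons, with one carbon-carbon double bond in the ring. Going round that ring as drawn, the atoms are O1, C6, C3 and C8, and C8 closes back onto O1. The ring double bond is C6-C3, and C6 carries the trifluoromethyl group.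

Right-hand side, both members: an open chain, a ketone with C6 as its carbonyl carbon.

Bond changes, the same in both members: O1-C8 breaks, and the ring is gone. O1-C6 rises to a double bond. C3-C8 rises to a double bond, drawn trans. C6-C3 drops to a single bond.

The varied group stands directly on C8 on both sides, an atom whose bonds change. On the left, C8 is the ring carbon bonded to O1 and a drawn stereocentre; on the right, it is one end of the carbon-carbon double bond. Along the chain from the group, the atoms on the right-hand side run C8, C3, C6, O1.

Structures are not part of the comparison: reactants and products are those optimised at B3LYP-D3(BJ)/def2-SVP for both levels; only the level changes; the reaction energies stay electronic and in the gas phase; for both members the reaction energy is taken between the reactant and the product, each at its lowest located minimum, right-hand side less left-hand side; which member has the lower, that is the more negative, reaction energy is said only for differences above 1.0 kcal/mol. Taken at M06-2X/def2-TZVP, the reaction energy is -28.3 kcal/mol in the isopropoxy member's case and -26.8 kcal/mol in the cyclopropyl member's; the difference comes to 1.5 kcal/mol, and the lower value belongs to the isopropoxy member. The isopropoxy member's reaction energy at ωB97M-V/def2-TZVP amounts to -27.5 kcal/mol, the cyclopropyl member's to -26.4 kcal/mol; the isopropoxy member's reaction energy is the lower of the two, by 1.1 kcal/mol. Run the cyclopropyl member's reaction forwards and the isopropoxy member's backwards, on paper: the energy of that exchange is the cyclopropyl member's reaction energy less the isopropoxy member's. From M06-2X/def2-TZVP to ωB97M-V/def2-TZVP, +0.8 kcal/mol is the shift of the isopropoxy member's reaction energy and +0.4 kcal/mol that of the cyclopropyl member's; the difference reads +1.5 kcal/mol at M06-2X/def2-TZVP and +1.1 kcal/mol at ωB97M-V/def2-TZVP and so changes by 0.4 kcal/mol. For this class the count runs over 368 pairs, which draw on 264 reactions: a pair's difference changes by a median of 0.4 kcal/mol, against 0.3 kcal/mol for a reaction energy alone, both as sizes; in eight pairs out of ten the change is 0.8 kcal/mol or less; a lower member is named at M06-2X/def2-TZVP in 296 pairs; at ωB97M-V/def2-TZVP that member stays lower in 280, gives way in none, and the call is too close in 16; this pair is part of that count. If the pair is a new one of this class, the difference at ωB97M-V/def2-TZVP can be put equal to the one at M06-2X/def2-TZVP, a rule that is off by 0.8 kcal/mol or less eight times out of ten; of the 296 ranked pairs the ranking survives in 280; single reaction energies are shifted no more than differences in this class: 0.3 kcal/mol against 0.4 kcal/mol in the median; agreement between the two settings is counted; the accuracy of either level is a separate matter. This pair's own difference changes by 0.4 kcal/mol between the two settings, within the rule's 0.8 kcal/mol; the ranking is the same both times: the isopropoxy member lies lower at M06-2X/def2-TZVP and at ωB97M-V/def2-TZVP.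

How often such an estimate holds was counted on some computed cases of the class; for further cases it may hold less often.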